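What has to be known about this step before any number can be weighed? Start with the structures. In `[H]/N=[C:3](\N)[O:7]O`, C3 carries an imine nitrogen with its hydrogen, an amino group and O7, and O7 carries a second oxygen that ends in a hydrogen. Its partner is `C[CH:5]=[CH2:2]`: C5 bears the methyl group and one hydrogen, and C2 is the methylene end. The product as drawn is `[H]/N=[C:3](\N)[C@@H:5](C)[CH2:2][O:7]O`. There C3 is bonded to C5, and O7, still holding its oxygen, is bonded to C2. So C5-C3 forms, C2-O7 forms, C3-O7 breaks, and C5-C2 drops to a single bond. At the saddle point the reacting atoms C3, C5, C2 and O7 form a ring of four atoms.

Where does that saddle point come from? It was optimised at B3LYP-D3(BJ)/def2-SVP, as were the minima on both sides, and every other level is a single point on those geometries. Two questions stay open. How high is the barrier at each level? And how far does each number stand from the one at the geometry's own level?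

One convention comes ahead of any energy: barriers are counted from the separated molecules; unless something else is named they are given in electronic energy, in the gas phase, at B3LYP-D3(BJ)/def2-SVP. The geometry's own level supplies a barrier of 56.4 kcal/mol in electronic energy above the separated molecules at B3LYP-D3(BJ)/def2-SVP in the gas phase. What do the single points give on these structures? Next comes a barrier of 62.7 kcal/mol in electronic energy above the separated molecules at B3LYP/def2-SVP//B3LYP-D3(BJ)/def2-SVP in the gas phase. A different level on the same geometries yields a barrier of 64.6 kcal/mol in electronic energy above the separated molecules at M06-2X/def2-TZVP//B3LYP-D3(BJ)/def2-SVP in the gas phase. The remaining level returns a barrier of 62.6 kcal/mol in electronic energy above the separated molecules at ωB97M-V/def2-TZVP//B3LYP-D3(BJ)/def2-SVP in the gas phase.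

How large is each gap, measured from the geometry's own level? Taking the levels in the same order, in electronic energy in the gas phase, the change from B3LYP-D3(BJ)/def2-SVP to B3LYP/def2-SVP//B3LYP-D3(BJ)/def2-SVP raises the barrier, counted from the separated molecules, by 6.3 kcal/mol. Turning to the next, in electronic energy in the gas phase, the change from B3LYP-D3(BJ)/def2-SVP to M06-2X/def2-TZVP//B3LYP-D3(BJ)/def2-SVP raises the barrier, counted from the separated molecules, by 8.3 kcal/mol. For the remaining one, in electronic energy in the gas phase, the change from B3LYP-D3(BJ)/def2-SVP to ωB97M-V/def2-TZVP//B3LYP-D3(BJ)/def2-SVP raises the barrier, counted from the separated molecules, by 6.2 kcal/mol.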